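The reaction as drawn is `C1N([C:3](/[CH:6]=[CH:1]/c2ccc(cc2)C(F)(F)F)=O)C(=O)C(=CC1)Cl.C(=O)(OC)C[S-:4]>>[C@H:1]([S:4]CC(=O)OC)(c1ccc(cc1)C(F)(F)F)/[CH:6]=[C:3](/[O-])N1C(=O)C(Cl)=CCC1`. What do the drawn structures settle before any number is trusted? C1 carries one hydrogen and a benzene ring with a trifluoromethyl group para to it. C6 carries one hydrogen and joins C1 to C3. C3 bears a carbonyl oxygen and the nitrogen of a ring. That ring has six atoms, and it holds a second carbonyl group on the nitrogen and a chlorine on the carbon next to that carbonyl. S4 is the negatively charged sulfur of the thioglycolate thiolate, bonded to a methylene group that carries the methyl ester group.

The drawing shows a conjugate addition of a thiolate to an unsaturated carbonyl compound. The new bond is C1-S4, and no bond is drawn as breaking. In the product as drawn, C6-C1 drops to a single bond, C3-C6 becomes double, the carbonyl bond of C3 drops to a single bond, and the formal negative charge stands on the oxygen of C3. OrbMol v2 (a neural network potential) provided both energies and geometries. The potential imitates ωB97M-V/def2-TZVPD. A small network taught on related steps at the potential's target DFT level corrected both geometries and energies.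

What has to be known beyond this drawing? One thing is the distance between S4 and C1 at the saddle, and the structure there has C1-S4 at 2.47 Å in the transition structure. Set beside it is C1-S4 at 1.88 Å at the path's product end.

A distance alone says nothing about the two carbon-carbon bonds that change, so what is needed next is a measure of bonding. For what comes now, GFN2-xTB provided charges and Wiberg bond orders. The saddle point shows a C1-S4 bond order of 0.34 at the transition state, beside a C6-C1 bond order of 1.47 and a C3-C6 bond order of 1.25.

Which partner supplies the electrons for the new bond? In the calculation, the thioglycolate thiolate has given up electron density at the transition state, and the substrate has taken up electron density at the transition state.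

Only the energies remain to be asked about, and a sceptic wants to know their basis.

For the numbers that come now, the measure is gas-phase electronic energy, from the complex of both partners.

How high is this step? The calculation yields a 7.4 kcal/mol barrier. And where does the step finish? The computed balance is an energy change of 0.5 kcal/mol, between the two end minima. Just one starting conformer and arrangement of the partners was followed. The saddle point lies below the separated partners.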